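How high is the barrier when one ring of this biaryl swings past the other? Here is the molecule, two ring systems hung on one single bond.

`[c:8]1([cH:2]c(C)c2NC(C)(C[C@@H](C)c2[c:3]1[Cl:9])C)-[c:1]1[cH:10]ccc2[c:6]1[nH:7]cc2C`

The moving part is C1-C8, which joins the six-membered half of an indole to a benzene ring. That benzene ring also carries a chlorine, a methyl and a fused six-membered ring holding a nitrogen. OrbMol v2 (a neural network potential) yielded the energies and geometries. Worth pinning down the motion first. The step is a turn around the bond linking two aromatic rings, by way of the flat form. Next to the axis, C6 belongs to a fused ring, C10 bears a hydrogen, C3 bears a chlorine and C2 bears a hydrogen. In the flat form C6 lines up with C2, and C10 with C3. One limit to keep in view. Only this passage was computed, not the one that brings C6 past C3.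

The forecaster read the four positions flanking C1-C8 and saw only one large atom among them, chlorine Cl9 on C3. In the flat form, the forecaster took Cl9 pressing against H10 as the main cost, with H7 meeting H2 on the other edge as an ordinary hydrogen-to-hydrogen bay contact, or only a little worse, as the five-membered ring splays the nitrogen outward. This passage seemed the kinder of the two flat arrangements, as the alternative forced the chlorine against the hydrogen on nitrogen. The forecaster also reasoned that the saturated ring, through its methyl-bearing carbon, buttressed Cl9 toward the biaryl bond and made the contact with H10 harder, while the methyl beside C2 nudged H2 only a little. Bending and angle widening offered the rings some relief, which put the barrier in the moderate range, clearly above an unsubstituted biaryl and far from a locked system. For the start, the forecaster reckoned that the single chlorine, its buttressing and a weak attraction between the hydrogen on nitrogen and the electrons of the opposite ring all favoured a strong twist.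

Now the calculation. Values are gas-phase electronic energy, measured from the starting minimum, where nothing else is named. It puts this passage at a 16.4 kcal/mol barrier in electronic energy. A single starting conformer stands behind the barrier. For the barrier in electronic energy the forecast stood at 8.0 kcal/mol, 8.4 kcal/mol too low. The companion value to note down is 17.7 kcal/mol as the free energy of activation at 298 K (low modes treated after Grimme). The potential imitates ωB97M-V/def2-TZVPD.

Next, the geometry, point by point. The twist of one ring against the other is about 65° at the outset, 5° at the top and about 65° at the finish. On the twist at the start the forecaster named 60°, which is about 5° too narrow. Then the contacts to write down. At the top, where C6 meets C2, H7···H2 is down to 1.65 Å. On the edge where C10 faces C3, the closest contact at the top is H10···Cl9 at 2.25 Å. Copy the bond and its angles too. At the top C1-C8 comes to 1.50 Å; it is 1.48 Å at the outset and 1.49 Å at the finish. The angle C10-C1-C8 passes from 123° at the outset to 122° at the top and to 123° at the finish. The dihedral angle C6-C1-C8-C3 is 176° at the top. Last, the energy balance between the two ends. End minus start comes to 0.2 kcal/mol in electronic energy, and the two count as level. In free energy at 298 K the end lies at 0.1 kcal/mol against the start.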